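`CC(=O)[C:1]#[N+:3][S-:4].CC/[CH:2]=[CH:5]/C=O`

Let us begin with what stands on the board. In the first molecule, C1 carries an acetyl group and is drawn with a triple bond to N3. N3 in turn is bonded to S4, with a formal plus charge on N3 and a formal minus charge on S4. In the second molecule, a double bond joins C2 to C5; C2 carries an ethyl group and C5 carries a formyl group. Each of the two carbonyl groups is attached directly to a carbon that takes part in the change: the acetyl group to C1, the formyl group to C5.

Here is the whole change as drawn: `CC(=O)[C:1]#[N+:3][S-:4].CC/[CH:2]=[CH:5]/C=O>>CC[C@H:2]1[S:4][N:3]=[C:1](C(C)=O)[C@@H:5]1C=O`.

As drawn, from left to right, this step is a 1,3-dipolar cycloaddition of a nitrile sulfide to an alkene.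

Reading the drawing, we see two bonds form, C1-C5 and S4-C2. C5-C2 drops to a single bond, and C1-N3 is drawn triple in the reactant and double in the product. The product as drawn carries no formal charges and holds a five-membered ring, with S4 and N3 side by side in it.

The saddle point of this step and the minima on both sides were optimised at B3LYP-D3(BJ)/def2-SVP in the gas phase. Our other two levels, B3LYP/def2-SVP and M06-2X/def2-TZVP, are single points on those same structures. What does each of them do to the barrier? What does the barrier come to at each level? And what energy separates the two sides of the drawing?

For everything on this board, energies are given in electronic energy at B3LYP-D3(BJ)/def2-SVP in the gas phase, unless something else is named, and a barrier is counted from the separated molecules.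

Take B3LYP/def2-SVP to begin with: in electronic energy in the gas phase, the change from B3LYP-D3(BJ)/def2-SVP to B3LYP/def2-SVP//B3LYP-D3(BJ)/def2-SVP raises the barrier, counted from the separated molecules, by 9.8 kcal/mol. Now M06-2X/def2-TZVP: in electronic energy in the gas phase, the change from B3LYP-D3(BJ)/def2-SVP to M06-2X/def2-TZVP//B3LYP-D3(BJ)/def2-SVP raises the barrier, counted from the separated molecules, by 6.1 kcal/mol.

Next we write down the barriers themselves, in the same order of levels. With the saddle point and the minima on both sides kept as optimised at B3LYP-D3(BJ)/def2-SVP, the barrier in electronic energy above the separated molecules in the gas phase comes to 0.8 kcal/mol at B3LYP-D3(BJ)/def2-SVP, 10.6 kcal/mol at B3LYP/def2-SVP and 6.9 kcal/mol at M06-2X/def2-TZVP.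

Now the two sides of the drawing, taken in that order of levels once again. The calculation has a reaction energy of -47.1 kcal/mol in electronic energy between the separate, relaxed molecules of the two sides at B3LYP-D3(BJ)/def2-SVP in the gas phase. Next on the board stands a reaction energy of -36.4 kcal/mol in electronic energy between the separate, relaxed molecules of the two sides at B3LYP/def2-SVP//B3LYP-D3(BJ)/def2-SVP in the gas phase. Then comes a reaction energy of -49.5 kcal/mol in electronic energy between the separate, relaxed molecules of the two sides at M06-2X/def2-TZVP//B3LYP-D3(BJ)/def2-SVP in the gas phase.

We still have to go back to the saddle point and ask about the starting point of the climb. Two molecules can meet in a complex, and we can count from there. How high is the climb then? It comes out as a barrier of 10.5 kcal/mol in electronic energy above the complex of the two partners at B3LYP-D3(BJ)/def2-SVP in the gas phase. Counted from the complex of the two partners the barrier in electronic energy at B3LYP-D3(BJ)/def2-SVP in the gas phase is 9.7 kcal/mol higher than counted from the separated molecules. One caution: in a basis of this size each partner borrows the other's basis functions once the two are close, which lowers the complex and the transition state by a few kcal/mol against the separated molecules (basis-set superposition).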